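`O=C(C(F)(F)F)[C@@H:6]1[CH:7]=[CH:2][CH2:1][O:5][S@:8]1=O>>O=C(C(F)(F)F)/[CH:6]=[CH:7]/[CH:2]=[CH2:1].O=[S:8]=[O:5]`

`CC(=O)c1ccc([C@H:6]2[CH:7]=[CH:2][CH2:1][O:5][S@@:8]2=O)cc1>>CC(=O)c1ccc(/[CH:6]=[CH:7]/[CH:2]=[CH2:1])cc1.O=[S:8]=[O:5]`

Read from left to right, both reactions drawn here are of one class: each is a retro-hetero-Diels-Alder loss of sulfur dioxide from a sultine to a diene.

One swap separates the two structures: the group on C6. In the trifluoroacetyl member, C6 carries a ketone carbonyl whose carbon also bears a trifluoromethyl group. In the 4-acetylphenyl member, C6 carries a benzene ring directly, with an acetyl group at the para position of that ring. The rest is shared. Each molecule has a six-membered ring running C6, C7, C2, C1, O5, S8 and back to C6, with a double bond between C7 and C2, a methylene at C1, one hydrogen on C6, and one further oxygen doubly bonded to S8 outside the ring. Two bonds break, C6-S8 and C1-O5, and the drawing shows no bond forming between separate atoms. C6-C7 rises to a double bond, C2-C1 rises to a double bond, O5-S8 rises to a double bond, and C7-C2 drops to a single bond. The varied group therefore sits directly on a reacting atom: C6 is an end of the breaking C6-S8 bond. One product is the open-chain diene, with C1 as its methylene end and the varied group on its other end, C6. The other is sulfur dioxide, built from S8, O5 and the second oxygen on S8.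

The two barriers have the same kind of zero: the reactant at its lowest located minimum; no lower barrier is named where the two lie within 1.0 kcal/mol; one set of geometries, from B3LYP-D3(BJ)/def2-SVP, serves both levels; electronic energy and the gas phase apply to every barrier here.

The trifluoroacetyl member comes to a barrier of 14.1 kcal/mol at B3LYP-D3(BJ)/def2-SVP, the 4-acetylphenyl member to one of 17.3 kcal/mol; the gap is 3.2 kcal/mol, and the lower barrier is the trifluoroacetyl member's.

At B3LYP-D3(BJ)/def2-TZVP the barrier is 10.7 kcal/mol for the trifluoroacetyl member and 13.9 kcal/mol for the 4-acetylphenyl member; between the two lies a gap of 3.2 kcal/mol, the trifluoroacetyl member being the lower.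

From B3LYP-D3(BJ)/def2-SVP to B3LYP-D3(BJ)/def2-TZVP the trifluoroacetyl member's barrier moves by -3.4 kcal/mol and the 4-acetylphenyl member's by -3.4 kcal/mol; the gap, the 4-acetylphenyl member's barrier less the trifluoroacetyl member's, stays at +3.2 kcal/mol: unchanged to the tenth.

For the 240 pairs counted in this class, which 221 reactions make up, the median size of a barrier's move is 4.4 kcal/mol, that of a gap's move 0.3 kcal/mol; 1.0 kcal/mol or less is the move of eight gaps in ten; among the 117 pairs with a called gap at B3LYP-D3(BJ)/def2-SVP the order is the same at B3LYP-D3(BJ)/def2-TZVP for 105, the other way round for none and too close to call for 12; this pair is among those counted.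

For a further pair of this class, what the gap is at B3LYP-D3(BJ)/def2-SVP serves as the estimate at B3LYP-D3(BJ)/def2-TZVP, and eight of ten stay within 1.0 kcal/mol of that; a barrier by itself moves by 4.4 kcal/mol in the median, at least twice as far as a gap (0.3 kcal/mol); how true either level is lies outside these numbers.

For this pair the gap's move is 0.0 kcal/mol: within the 1.0 kcal/mol that covers eight cases of ten; the order of the two holds, with the trifluoroacetyl member the lower at B3LYP-D3(BJ)/def2-SVP as at B3LYP-D3(BJ)/def2-TZVP.

How often such an estimate holds was counted on some computed cases of the class; for further cases it may hold less often.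

With the geometries unchanged, a better level, ωB97M-V/def2-TZVP, gives barriers of 21.1 kcal/mol for the trifluoroacetyl member and 25.4 kcal/mol for the 4-acetylphenyl member.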